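`c1ccc([C:1]#[N+:5][CH2-:2])cc1.COCC[C:6]#[CH:4]>>COCC[C:6]1=[CH:4][C:1](c2ccccc2)=[N:5][CH2:2]1`

`c1ccc([C:1]#[N+:5][CH2-:2])cc1.COC(=O)OC[C:6]#[CH:4]>>COC(=O)OC[C:6]1=[CH:4][C:1](c2ccccc2)=[N:5][CH2:2]1`

Read from left to right, both reactions drawn here are of one class: each is a 1,3-dipolar cycloaddition of a nitrile ylide to an alkyne.

A single substituent separates the two reactions: the alkyne of the methoxymethyl member has a methoxymethyl group where that of the methoxycarbonyloxy member has a methoxycarbonyloxy group, and nothing else in the starting structures is altered. The nitrile ylide is the same molecule in both. Its C1 carries a phenyl ring and is triple-bonded to N5, which has the formal positive charge; N5 is bonded to the methylene carbon C2, which has the formal negative charge. Each alkyne is terminal: C4 carries a hydrogen, and C6 carries a methylene carbon. In both reactions two bonds form, C1-C4 and C2-C6, and no sigma bond breaks. The triple bond C4-C6 becomes a double bond, the carbon-nitrogen triple bond at C1 becomes a double bond, and the formal charges on N5 and C2 disappear. The changed group stands on the methylene carbon attached to C6. It is bonded to no reacting atom; one carbon lies between it and C6. It joins that methylene through carbon in the methoxymethyl member and through oxygen in the methoxycarbonyloxy member. Each product is a five-membered ring of C1, C4, C6, C2 and N5, with the phenyl ring on C1, a hydrogen on C4, two hydrogens on C2 and the side chain on C6.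

A gap is called only where it is larger than 1.0 kcal/mol; both members' barriers are counted from the separated molecules; the barriers are told at B3LYP-D3(BJ)/def2-SVP, in the gas phase, all of them; each structure is optimised at B3LYP-D3(BJ)/def2-SVP, and the harmonic frequencies are computed on it at the same level; for the free energies every molecule counts as an ideal gas at 1 atm and 298.15 K; two freely moving molecules have become one body at the saddle point, which trades translation and rotation for vibration, and the free energy counts this trade where the electronic energy does not.

In electronic energy the barrier is 8.1 kcal/mol for the methoxymethyl member and 2.9 kcal/mol for the methoxycarbonyloxy member; between the two lies a gap of 5.2 kcal/mol, the methoxycarbonyloxy member being the lower.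

The methoxymethyl member's barrier stands at 20.1 kcal/mol and the methoxycarbonyloxy member's at 15.2 kcal/mol in free energy; the gap is 4.9 kcal/mol, and the lower barrier is the methoxycarbonyloxy member's.

With the change of the kind of energy the methoxymethyl member's barrier moves by +12.0 kcal/mol and the methoxycarbonyloxy member's by +12.3 kcal/mol: the gap (the methoxycarbonyloxy member's barrier less the methoxymethyl member's) goes from -5.2 kcal/mol to -4.9 kcal/mol and so moves by 0.3 kcal/mol.

Over 136 counted pairs, made of 153 reactions of this class, the median size of a barrier's move is 12.6 kcal/mol, that of a gap's move 0.5 kcal/mol; 1.1 kcal/mol or less holds for eight of ten gaps; where the gap is called in electronic energy, in 99 pairs, the order holds in free energy in 86, turns in 1 and is too close to call in 12; this pair is one of those counted.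

If a further pair of this class is in question, the gap in electronic energy stands for the gap in free energy, give or take 1.1 kcal/mol in eight cases of ten; a single barrier is another matter: its median move, 12.6 kcal/mol, is at least twice the gap's, 0.5 kcal/mol; how true the harmonic treatment is lies outside these numbers.

Worked on this pair: a move of 0.3 kcal/mol, within the 1.1 kcal/mol that eight of ten keep; the pair's order holds: the methoxycarbonyloxy member has the lower barrier in electronic energy and in free energy.

How often such an estimate holds was counted on some computed cases of the class; for further cases it may hold less often.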